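The step reads `[Rh+2:3]<-1<-2<-3<-4([O:4]C(=[O:1])C(C)(C)C)(<-[n:6]5c(cc(cc5)-c5csc(Nc6cc(ccc6)C)n5)-c5cnn(C)[cH:5]5)<-[c]5(C)[c]1([c]2(C)[c]3(C)[c-]45C)C>>[Rh+2:3]<-1<-2<-3<-4<-5(<-[c]6(C)[c]1(C)[c]2([c]4([c-]36C)C)C)(<-[O:4]=C(C(C)(C)C)[OH:1])[c:5]1n(C)ncc1-c1cc(cc[n:6]15)-c1csc(n1)Nc1cc(ccc1)C`. Start at the far end of the ligand, at the benzene ring carrying a methyl group. An amino nitrogen links this ring to a thiazole, and the thiazole carbon beside the ring nitrogen leads on to a pyridine. The pyridine nitrogen N6 lends its electrons to the metal. On the carbon beside N6 hangs a pyrazole; its carbon C5, carrying H5, lies beside the ring nitrogen with the methyl group. The walk ends at Rh3, which also takes O4 of a carboxylate whose other oxygen, O1, has a double bond to the carboxylate carbon. At the start Rh3 holds pentamethylcyclopentadienyl and pivalate. In kind, the step is a metalation of an aromatic carbon by rhodium, with the proton passed to a bound carboxylate. As drawn, Rh3-C5 and H5-O1 form, and C5-H5 breaks. The origin of both energies and geometries is OrbMol v2, a neural network potential.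

The drawing leaves the geometry open. Is C5 already in contact with the metal? At the start C5 touches Rh3, though the drawing shows no bond. How far does C5 travel to reach its place on Rh3? Rh3-C5 is 2.60 Å at the start, 2.24 Å in the transition structure and 2.03 Å at the end. How far has H5 left C5 when the path crests? C5-H5 is 1.08 Å at the start and 1.35 Å at the saddle point. How far does it stand from O1? H5-O1 is 1.28 Å at the transition state and 0.98 Å at the end. Is its path between the two atoms straight? The angle C5-H5-O1 measures 170° in the transition state. Does the O4 contact loosen as O1 takes up H5? At the saddle point Rh3-O4 is 2.09 Å; it is 2.05 Å at the start and 2.16 Å at the end. Does the pyridine stay in place? Rh3-N6 is 2.11 Å at the start, 2.10 Å at the saddle and 2.13 Å at the end. What angle does the new ring through N6 and C5 take at the metal? At the saddle point the angle N6-Rh3-C5 is 77°, at the end 77°.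

What does the calculation hold? The whole is a singly charged cation, treated without a counterion. OrbMol v2 was fitted to ωB97M-V/def2-TZVPD, and a small network taught at this level on similar steps corrected the electronic energies. What is missing from the energies? Zero-point energy is not part of the electronic energies, and a hydrogen moves in this step. Barriers count from the first minimum, in gas-phase electronic energy. The path crosses a saddle point 10.9 kcal/mol above the start. The barrier is that of one starting conformer. Which form of the complex serves as the zero? The barrier starts from the form with one free carboxylate arm, not from the chelate. Does the step run downhill overall? The step ends 3.1 kcal/mol below its start. The earlier and later steps of the cycle were left out.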